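One drawing lies in front of me: `[CH3:8][OH:9].CC(C)(Cl)[CH:7]=[O:4]>>[CH2:8]=[O:9].CC(C)(Cl)[CH2:7][OH:4]`. The forecaster reasoned that a neutral alcohol would be a poor hydride donor. It reasoned that no catalyst, metal or base would be there to help.

I stop and fix the names before going on. The step drawn here, read from left to right, is an uncatalysed transfer of two hydrogens from an alcohol to a carbonyl group. Partner A is `[CH3:8][OH:9]`, which bears H9, H8, C8 and O9, and partner B is `CC(C)(Cl)[CH:7]=[O:4]`, which bears O4 and C7.

Now I read the drawing, bond by bond. H8 leaves C8 and lands on C7. H9 leaves O9 and lands on O4. Two bonds form and two break. C8-O9 rises to a double bond. C7-O4 drops to a single bond. C7 is joined to a carbon that bears chlorine and two methyl groups. That is all the drawing gives me, and I commit to it.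

Back to the forecaster's line of thought. The forecaster expected the two transfers to be strongly coupled in one ring-shaped arrangement. It reasoned that H8 could not leave C8 until O9 had begun to take on carbonyl character. It reasoned that O9 would gain that character only as H9 departed. The forecaster concluded that the barrier would have to pay for this coupling.

Then the substituents. The forecaster thought that the carbon bearing chlorine would pull electron density from the carbonyl. That pull should make C7 a better hydride acceptor and should lower the barrier somewhat. The forecaster reasoned that partner A would be the weakest possible alcohol donor. It judged that the carbonyl formed from partner A would be the least stabilised one. The forecaster concluded that these opposing effects would leave the transition state near the middle of the path.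

Then the geometry. The forecaster expected H8 to sit roughly midway between C8 and C7. It expected H9 to move between two oxygens sitting close to each other. The forecaster reasoned that the departure of H9 from O9 would therefore be the smaller stretch.

Now the calculation, one item at a time. I take H8-C8 to begin. The optimised path has an H8-C8 distance of 1.11 Å at the reactant end of the path and an H8-C8 distance of 1.35 Å at the transition state. The forecast of 1.38 Å for H8-C8 came out 0.03 Å too long, which counts as a hit.

I move to the oxygen side. Here the path shows an O9-H9 distance of 0.97 Å at the reactant end of the path and an O9-H9 distance of 1.18 Å at the transition state. The forecast of 1.18 Å for O9-H9 came out exactly right, which counts as a hit.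

The two new bonds come next. At the saddle point I find an H8-C7 distance of 1.33 Å and an H9-O4 distance of 1.20 Å.

How far has each bond come? I need a definition before I can say. By bond order is meant the Wiberg bond order in the IAO basis, by charge the IAO charge, at B3LYP-D3(BJ)/def2-SVP. The bond order of H8-C8 at the transition state, 0.46, and that of O9-H9, 0.44, are about the same. The bond order of H8-C7 at the transition state, 0.48, and that of H9-O4, 0.43, are about the same. The two carbon-oxygen bonds stand at a bond order of 1.34 for C8-O9 at the transition state and a bond order of 1.31 for C7-O4. On average the four forming and breaking bonds stand at 50% of their change in bond order. H8-C7, H9-O4, H8-C8 and O9-H9 are about equally far along at the transition state. The blind forecast that the transition state would be central holds: this is a central transition state.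

I check the two carbons next. On the alcohol side I see C8 with a charge of -0.17 e at the reactant end of the path and C8 with a charge of 0.02 e at the transition state. On the carbonyl side I see C7 with a charge of 0.27 e at the reactant end of the path and C7 with a charge of 0.13 e at the transition state.

The frontier orbitals are quick to read. Partner A offers the HOMO of partner A at -7.3 eV at B3LYP-D3(BJ)/def2-SVP and partner B offers the LUMO of partner B at -1.3 eV at B3LYP-D3(BJ)/def2-SVP. The gap from the HOMO of partner A to the LUMO of partner B at B3LYP-D3(BJ)/def2-SVP, 5.9 eV, is smaller than the gap from the HOMO of partner B to the LUMO of partner A at B3LYP-D3(BJ)/def2-SVP, 8.8 eV.

Energies are all that remain, and I fix the convention first. What follows is electronic energy at ωB97M-V/def2-TZVP on geometries from B3LYP-D3(BJ)/def2-SVP in the gas phase, with each barrier counted from the separated molecules, wherever nothing else is named.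

What does each partner pay to reach its shape? The electronic distortion energy of partner B at B3LYP-D3(BJ)/def2-SVP in the gas phase, 16.3 kcal/mol, is smaller than that of partner A, 46.7 kcal/mol. Against that cost stands an electronic interaction energy of -43.5 kcal/mol between the two distorted partners at the transition state at B3LYP-D3(BJ)/def2-SVP in the gas phase.

The two sides of the drawing compare through a reaction energy of 1.3 kcal/mol between the separate, relaxed molecules of the two sides, in electronic energy at ωB97M-V/def2-TZVP//B3LYP-D3(BJ)/def2-SVP in the gas phase.

Now the climb. The smaller basis gives a barrier of 19.4 kcal/mol above the separated molecules, in electronic energy at B3LYP-D3(BJ)/def2-SVP in the gas phase. The figure I commit to is a barrier of 28.2 kcal/mol above the separated molecules, in electronic energy at ωB97M-V/def2-TZVP//B3LYP-D3(BJ)/def2-SVP in the gas phase. The blind forecast of 38.0 kcal/mol for the barrier in electronic energy above the separated molecules at ωB97M-V/def2-TZVP//B3LYP-D3(BJ)/def2-SVP in the gas phase came out 9.8 kcal/mol too high.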